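Student: When this lactam ring opens and a hydrogen moves across, where along the path do the bonds change, and how high is the climb?

Tutor: Start with what the drawing tells you. The reactant `O=C1C[CH2:3][CH2:7][NH:2]1` is a five-membered ring that holds an amide. C7 is a ring carbon bonded to the nitrogen N2, to the ring carbon C3, and to the hydrogen H7. N2 bears a hydrogen of its own and sits next to the carbonyl carbon. C3 is a methylene group, and its other ring neighbour is the methylene group beside the carbonyl. In the product `O=C(C[CH3:3])[NH+:2]=[CH-:7]` the ring is open. C3-C7 breaks, C7-H7 breaks, and C3-H7 forms, so C3 ends as the methyl end of an ethyl group on the carbonyl. C7 keeps one hydrogen and N2 as its only heavy neighbour; it is drawn with a negative formal charge, N2 with a positive one, and C7-N2 rises to a double bond. The three reacting atoms C3, C7 and H7 form a three-membered ring at the transition state.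

Here is what one would expect from the structures alone. The forecaster reasoned that the step would be the reverse of a divalent carbon inserting into a carbon-hydrogen bond, and it reasoned that the barrier should therefore sit just above the reaction energy. The forecaster argued that a carbon-carbon single bond would be given up for a lone pair on C7, and that donation from nitrogen would recover only part of the cost. With a product expected to lie so high, the forecaster concluded that the transition state would be late. The forecaster thought that stretching the carbon-carbon bond would come first and would prepare both carbons for the transfer, so that the hydrogen should cross afterwards in a second stage.

Now walk the path. Two conventions are needed: unless something else is named, an energy here is an electronic energy at B3LYP-D3(BJ)/def2-SVP in the gas phase, and a barrier is counted from the minimum at the reactant end of the path; and the charges are IAO charges and the bond orders are of Wiberg's kind, in the IAO basis.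

On the way up, look at where H7 stands between its two carbons and at the distance across the opening ring: 24% into the stretch of the path in which the bonds change, the electronic energy at B3LYP-D3(BJ)/def2-SVP in the gas phase stands at 80.7 kcal/mol above the minimum at the reactant end of the path; C3-H7 is 1.60 Å long (bond order 0.15), C7-H7 is 1.15 Å long (0.79), C3-C7 is 2.16 Å long (0.73).

Where is the top? The calculation finds that the transition state comes at 40% of the stretch of the path in which the bonds change. On its character: the blind forecast that the transition state would be late does not hold: judged by how far the bond changes have come, the transition state is central.

The height of that top, as the calculation gives it, is an 88.3 kcal/mol barrier in electronic energy above the minimum at the reactant end of the path at B3LYP-D3(BJ)/def2-SVP in the gas phase. A second level on the same geometries gives a 90.0 kcal/mol barrier in electronic energy above the minimum at the reactant end of the path at ωB97M-V/def2-TZVP//B3LYP-D3(BJ)/def2-SVP in the gas phase. Against the estimate, the blind forecast of 85.0 kcal/mol for the barrier in electronic energy above the minimum at the reactant end of the path at B3LYP-D3(BJ)/def2-SVP in the gas phase came out 3.3 kcal/mol too low.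

Beyond the top, ask the same of the three atoms, namely which carbon holds H7 and what remains between C3 and C7: 76% into the stretch of the path in which the bonds change, the electronic energy at B3LYP-D3(BJ)/def2-SVP in the gas phase stands at 80.3 kcal/mol above the minimum at the reactant end of the path; C3-H7 is 1.12 Å long (bond order 0.83), C7-H7 is 1.72 Å long (0.13), C3-C7 is 2.51 Å long (0.11).

Do the three bonds change one by one? The calculation places their midpoints as follows: C3-C7 is half changed at 37% of the stretch of the path in which the bonds change, C7-H7 is half changed at 40% of that stretch, and C3-H7 is half changed at 41% of that stretch. On the sequence: the blind forecast that C3-C7 would change before C3-H7 along the path stays open: the calculation does not settle it. On the shape of the path: the forecast that the path would run in two stages does not hold: along the path the bonds change in one stage.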